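Student: If a paper quotes a barrier for this cycloaddition, how far does that number depend on the level that produced it?

Tutor: Let us look at the step before any number. The reaction is `CS[CH:5]=[C:8]=O.C[C:6]1=[CH:2]C1>>CS[C@@H:5]1[C:8](=O)[C@H:2]2C[C@@:6]12C`. In `CS[CH:5]=[C:8]=O`, C5 carries a hydrogen and the methylthio group, and it is doubly bonded to C8, which in turn is doubly bonded to oxygen. In `C[C:6]1=[CH:2]C1`, C6 and C2 are the two doubly bonded carbons of a three-membered ring; C6 bears a methyl group, C2 a hydrogen, and a methylene group links them. Two bonds form: C5-C6 is a new bond, and C8-C2 is a new bond. C5-C8 drops to a single bond, and C2-C6 drops to a single bond as well. The product `CS[C@@H:5]1[C:8](=O)[C@H:2]2C[C@:6]21C` therefore has a four-membered ring sharing one edge with the three-membered ring, with the carbonyl group kept on C8 and the methylthio group still on C5.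

The saddle point and the minima on both sides of it were optimised at B3LYP-D3(BJ)/def2-SVP in the gas phase. Every other level is a single-point energy on those same structures. What does each of them make of the climb? How high is it at the geometry's own level, and what do the remaining three say?

A convention comes before the energies: what follows is electronic energy at B3LYP-D3(BJ)/def2-SVP in the gas phase wherever nothing else is named, with each barrier counted from the separated molecules. For the approach of the two molecules, the optimisation level itself yields a barrier of 9.4 kcal/mol in electronic energy above the separated molecules at B3LYP-D3(BJ)/def2-SVP in the gas phase. On those geometries, the calculation then finds a barrier of 14.8 kcal/mol in electronic energy above the separated molecules at B3LYP/6-31G(d)//B3LYP-D3(BJ)/def2-SVP in the gas phase. Next in the series of names stands a barrier of 15.1 kcal/mol in electronic energy above the separated molecules at ωB97M-V/def2-TZVP//B3LYP-D3(BJ)/def2-SVP in the gas phase. The remaining level supplies a barrier of 14.2 kcal/mol in electronic energy above the separated molecules at ωB97X-D/6-311+G(d,p)//B3LYP-D3(BJ)/def2-SVP in the gas phase.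

Now the differences against the geometry's own level, in the same sequence. To begin, going from B3LYP-D3(BJ)/def2-SVP to B3LYP/6-31G(d)//B3LYP-D3(BJ)/def2-SVP, in electronic energy in the gas phase, raises the barrier, counted from the separated molecules, by 5.4 kcal/mol. Then, going from B3LYP-D3(BJ)/def2-SVP to ωB97M-V/def2-TZVP//B3LYP-D3(BJ)/def2-SVP, in electronic energy in the gas phase, raises the barrier, counted from the separated molecules, by 5.7 kcal/mol. Finally, going from B3LYP-D3(BJ)/def2-SVP to ωB97X-D/6-311+G(d,p)//B3LYP-D3(BJ)/def2-SVP, in electronic energy in the gas phase, raises the barrier, counted from the separated molecules, by 4.9 kcal/mol.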